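`C[CH2:7][CH:2]([N+](=O)[O-])[OH:1]`

Four atoms make up the ring in which everything happens here: O1, H1, C7 and C2. In the starting material `C[CH2:7][CH:2]([N+](=O)[O-])[OH:1]` three sides of that ring are already bonds. O1 carries H1, O1 is attached to C2, and C2 is attached to C7, the methylene carbon of the ethyl group. C2 also bears the nitro group and a hydrogen of its own. The fourth side, C7-H1, is open in the reactant.

The products are ethane, `C[CH3:7]`, and the nitro-substituted aldehyde `O=[N+]([O-])[CH:2]=[O:1]`. Reading one side against the other gives the list of changes. H1-O1 breaks. C7-C2 breaks. C7-H1 forms, which turns the ethyl group into ethane. C2-O1 rises to a double bond, and that leaves the carbonyl group on the fragment with the nitro group. The whole reaction is `C[CH2:7][CH:2]([N+](=O)[O-])[OH:1]>>C[CH3:7].O=[N+]([O-])[CH:2]=[O:1]`.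

That leaves several things open. Where on the path does the transition state lie? How high is it? Where does H1 stand between O1 and C7 at the top? Do the bonds change in one go or in separate episodes?

Two conventions are needed for what comes next. For the bonds, bond orders are Wiberg bond orders in the IAO basis and charges are IAO charges. For the energies, barriers are counted from the minimum at the reactant end of the path; unless something else is named they are given in electronic energy, in the gas phase, at B3LYP-D3(BJ)/def2-SVP.

On the question of episodes, along the path the bonds change in one stage. As for the top of the hill, the transition state comes at 31% of the stretch of the path in which the bonds change. The thing to look at in the molecule there is H1, with O1 on one side and C7 on the other, and beside it the carbon-carbon bond that has to go: at 31% of the stretch of the path in which the bonds change the electronic energy at B3LYP-D3(BJ)/def2-SVP in the gas phase is 93.1 kcal/mol above the minimum at the reactant end of the path, with C7-H1 at 1.33 Å (bond order 0.31), H1-O1 at 1.39 Å (0.19), C7-C2 at 1.92 Å (0.51). For the two bonds to the travelling hydrogen, at the transition state, C7-H1 is less advanced than H1-O1. Seen over all the changes, judged by how far the bond changes have come, the transition state is central.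

The height of the hill is then a 93.1 kcal/mol barrier in electronic energy above the minimum at the reactant end of the path at B3LYP-D3(BJ)/def2-SVP in the gas phase. A single-point energy on the same geometry gives a 95.1 kcal/mol barrier in electronic energy above the minimum at the reactant end of the path at ωB97M-V/def2-TZVP//B3LYP-D3(BJ)/def2-SVP in the gas phase.

Past the top, the place to watch is the gap between the two fragments. H1 now belongs to the ethyl carbon, and what remains to follow is the distance from C7 to C2 and the distance from H1 back to O1. On the way to the product end, at 76% of the stretch of the path in which the bonds change the electronic energy at B3LYP-D3(BJ)/def2-SVP in the gas phase is 56.6 kcal/mol above the minimum at the reactant end of the path, with C7-H1 at 1.07 Å (bond order 0.80), H1-O1 at 1.85 Å (0.01), C7-C2 at 2.20 Å (0.10).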